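`O=C[C:3]1=[CH:8][CH2:4][N:1]=[N:9][CH2:6]1`

A: The forecaster thought of one thing on seeing this ring: expelling dinitrogen should be a very strong driving force.

B: Read me the ring before we go on.

A: It has six atoms: C3, C8, C4, N1, N9 and C6 in that order, closing back to C3. C3 carries the formyl group and is double-bonded to C8. N1 and N9 are joined by a double bond, and each nitrogen holds one methylene carbon, C4 on N1 and C6 on N9.

B: What must change to reach the products?

A: C4-N1 and C6-N9 break. N9-N1 rises to a triple bond, C4-C8 and C3-C6 rise to double bonds, and C8-C3 drops to a single bond. The reactant `O=C[C:3]1=[CH:8][CH2:4][N:1]=[N:9][CH2:6]1` gives the diene `C=CC(=C)C=O` and `N#N`.

B: Where did the forecaster take that driving force?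

A: The forecaster reasoned that the stable gas and the conjugated diene should make the step strongly favourable. It expected that to put the transition state early, closer to the reactant than to the separated products.

B: And the bonds at that point?

A: Both breaking bonds were expected to be stretched only moderately beyond their reactant lengths.

B: The barrier?

A: The forecaster expected it to stay below what a carbon-carbon retro-cycloaddition would demand, and it thought that mild heating should suffice for a ring of this type.

B: Do the two breaking bonds behave alike, with the formyl group on C3?

A: The forecaster argued that they should differ. Stretching C4-N1 should open an allyl fragment over C4, C8 and C3, with the formyl group on its terminal position, where it could stabilise the developing charge and radical character. Stretching C6-N9 would put that group on the central atom of the fragment, and that should give far less stabilisation. The forecaster concluded that C4-N1 should be the longer of the two at the transition state.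

B: Now the calculation. Is there an intermediate between the two ends?

A: The path has a single stage.

B: Then the transition state is what we need. Start with C4-N1.

A: The path opens with a C4-N1 distance of 1.52 Å at the reactant end of the path, and the optimised structure has a C4-N1 distance of 1.97 Å at the transition state. The forecast of 2.15 Å for C4-N1 came out 0.18 Å too long.

B: And C6-N9?

A: Here the path opens with a C6-N9 distance of 1.50 Å at the reactant end of the path, and the optimised structure has a C6-N9 distance of 1.71 Å at the transition state. The forecast of 2.00 Å for C6-N9 came out 0.29 Å too long.

B: Set the two beside each other.

A: C6-N9 at the transition state, 1.71 Å, is shorter than C4-N1, 1.97 Å.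

B: What does the step pay overall?

A: What follows is electronic energy at ωB97M-V/def2-TZVP on geometries from B3LYP-D3(BJ)/def2-SVP in the gas phase wherever nothing else is named, with each barrier counted from the minimum at the reactant end of the path. The step carries a reaction energy of -32.0 kcal/mol in electronic energy between the minima at the two ends of the path at ωB97M-V/def2-TZVP//B3LYP-D3(BJ)/def2-SVP in the gas phase.

B: And the climb?

A: The climb comes out as a barrier of 12.4 kcal/mol in electronic energy above the minimum at the reactant end of the path at ωB97M-V/def2-TZVP//B3LYP-D3(BJ)/def2-SVP in the gas phase. The blind forecast of 28.0 kcal/mol for the barrier in electronic energy above the minimum at the reactant end of the path at ωB97M-V/def2-TZVP//B3LYP-D3(BJ)/def2-SVP in the gas phase came out 15.6 kcal/mol too high.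

B: One question remains: the bonding at the transition state.

A: By bond order is meant the Wiberg bond order in the IAO basis, by charge the IAO charge, at B3LYP-D3(BJ)/def2-SVP. The two breaking bonds show a bond order of 0.50 for C4-N1 at the transition state and a bond order of 0.68 for C6-N9.

B: And the carbon framework?

A: There the calculation has a bond order of 1.36 for C4-C8 and a bond order of 1.19 for C3-C6, beside a bond order of 1.47 for C8-C3.

B: The nitrogen pair?

A: That pair stands at a bond order of 2.37 for N9-N1.

B: How far have the two breaking bonds travelled?

A: C4-N1 has made 47% of its change in bond order, and C6-N9 has made 29% of its change in bond order. On average the two breaking bonds stand at 38% of their change in bond order. The blind forecast that the transition state would be early holds: the saddle point is early.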